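The forecaster in this case worked from drawn structures alone. It saw which bonds change, the level and the medium of the calculation, and what was asked; it saw no energy, no length, no charge and no bond order.

The reaction as drawn is `CC(C)(C)[C@@:1]1(C(F)(F)F)[CH2:3][C:8](=O)[O:9]1>>CC(C)(C)[C:1](C(F)(F)F)=[O:9].O=[C:8]=[CH2:3]`. As drawn, from left to right, this step is a [2+2] cycloreversion of a beta-lactone to a ketene and a carbonyl compound. The starting lactone `CC(C)(C)[C@@:1]1(C(F)(F)F)[CH2:3][C:8](=O)[O:9]1` is drawn with a four-membered ring. C1 carries a tert-butyl group and a trifluoromethyl group, C3 is a methylene carbon, and C8 is the carbonyl carbon bonded to O9. C3-C1 and O9-C8 break, while C3-C8 rises to a double bond in the ketene `C=C=O` and C1-O9 rises to a double bond in the ketone `CC(C)(C)C(=O)C(F)(F)F`. What the drawing cannot give is how far each bond has stretched at the top of the path, how high that top lies, or where along the path it falls.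

From the structures the forecaster reasoned that no bond to an outside partner would form. It reasoned that the barrier would have to be paid almost entirely by stretching two sigma bonds. It expected the opening of the ring and the growing pi bonds to repay part of that cost. The forecaster argued that the tert-butyl group on C1 would ease the fragmentation slightly. It reasoned that C3-C1 would be the more advanced cleavage, since the fragment on C3 would draw stabilisation from the carbonyl at C8. The forecaster thought that O9-C8 would be the stiffer bond and would stay only partly broken at the top. It guessed a barrier on these grounds and a length for each breaking bond. The forecaster concluded that the saddle point would sit centrally along the path, with both pi bonds partly formed.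

The calculation can now be taken bond by bond. For the carbon-carbon ring bond the optimised structures have a C3-C1 distance of 1.55 Å at the reactant end of the path, then a C3-C1 distance of 2.14 Å at the transition state. The forecast of 2.20 Å for C3-C1 is 0.06 Å longer than the calculated value and counts as a hit. The acyl carbon-oxygen bond goes from an O9-C8 distance of 1.38 Å at the reactant end of the path to an O9-C8 distance of 1.95 Å at the transition state. On this second distance, the forecast of 1.85 Å for O9-C8 is 0.10 Å shorter than the calculated value and counts as a hit. The structure at the top of the path is a true saddle point, with a single imaginary frequency of 562i cm-1. The motion through that point is the next thing to ask about. C3-C1 makes up 44% of the stretching of the two breaking bonds in the imaginary mode, and O9-C8 makes up 56% of the stretching of the two breaking bonds in the imaginary mode.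

How high is the pass? The level is ωB97M-V/def2-TZVP//B3LYP-D3(BJ)/def2-SVP in the gas phase and the energies are given in electronic energy, unless something else is named; a barrier is counted from the minimum at the reactant end of the path. For this opening of the ring the calculation gives a barrier of 58.4 kcal/mol in electronic energy above the minimum at the reactant end of the path at ωB97M-V/def2-TZVP//B3LYP-D3(BJ)/def2-SVP in the gas phase. The blind forecast of 47.0 kcal/mol for the barrier in electronic energy above the minimum at the reactant end of the path at ωB97M-V/def2-TZVP//B3LYP-D3(BJ)/def2-SVP in the gas phase lies 11.4 kcal/mol under the calculated value. The far side of the path is the separated pair of ketene and ketone. Between the two ends the step carries a reaction energy of 28.9 kcal/mol in electronic energy between the minima at the two ends of the path at ωB97M-V/def2-TZVP//B3LYP-D3(BJ)/def2-SVP in the gas phase.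

How far have the bonds come at the top? The bond orders are of Wiberg's kind, in the IAO basis and the charges are IAO charges, at B3LYP-D3(BJ)/def2-SVP. The two bonds that break stand at a bond order of 0.39 for C3-C1 at the transition state and a bond order of 0.32 for O9-C8. The bonds that stay show a bond order of 1.34 for C3-C8 and a bond order of 1.41 for C1-O9. The charges can be read atom by atom. C3 has -0.33 e on C3 at the reactant end of the path, then -0.47 e on C3 at the transition state. At its ring neighbour the values are 0.18 e on C1 at the reactant end of the path, then 0.31 e on C1 at the transition state. The ring oxygen has -0.37 e on O9 at the reactant end of the path, then -0.47 e on O9 at the transition state. The acyl carbon has 0.53 e on C8 at the reactant end of the path, then 0.50 e on C8 at the transition state. Along the path the bonds change in one stage. C3-C1 has made 60% of its change in bond order at the transition state, and O9-C8 has made 69% of its change in bond order. By this measure, the forecaster's guess that C3-C1 would be the more advanced cleavage does not hold. The two breaking bonds have made 65% of their change in bond order on average. On the position of the transition state, the blind forecast that the transition state would be central does not hold: this is a late transition state.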